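Notes to self on the double hydrogen transfer between `C/[CH:4]=[CH:10]\N` and `N[CH2:7][NH2:6]`. Read the drawn structures before anything else. In the alkene partner, C4 carries a methyl group and C10 carries an amino group, and a double bond is drawn between the two carbons. In the other partner, C7 sits between two nitrogens: N6, which has two hydrogens, and a second amino group that keeps both of its own. C7 has H7 on it.

The fork is in N6. Channel 2 is `C/[CH:4]=[CH:10]\N.N[CH2:7][NH2:6]>>[H]/[N:6]=[CH:7]\N.C[CH2:4][CH2:10]N`. There C7-H7 breaks and H7-C4 forms, N6-H6a breaks and H6a-C10 forms, C7-N6 rises to a double bond and C10-C4 drops to a single bond. Channel 1 is `C/[CH:4]=[CH:10]\N.N[CH2:7][NH2:6]>>[H]/[N:6]=[CH:7]/N.C[CH2:4][CH2:10]N`. The list of bonds is the same, except that the hydrogen given up by N6 is H6b: N6-H6b breaks and H6b-C10 forms. The reacting atoms form a ring of six atoms in each transition state. Both channels give `CCCN`. The other product is `[H]/N=C\N` in channel 2 and `[H]/N=C/N` in channel 1, which differ in the drawn geometry at the new double bond.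

The forecaster reasoned that the alkene side would be identical in the two channels and that only the hydrogen left on N6 would tell them apart. It reasoned that the arrangement left by channel 1 would be the more comfortable one for the imine fragment. The forecaster thought that the transition state would already have double-bond character between N6 and C7, so that this preference should be partly expressed there. The forecaster expected that channel 1 would have the lower barrier.

Bookkeeping for the saddle points: by bond order is meant the Wiberg bond order in the IAO basis, by charge the IAO charge, at B3LYP-D3(BJ)/def2-SVP on the data set's geometries. What the channels share: the two channels are about the same in the share of its change in bond order that H7-C4 has made, the share of its change in bond order that C7-H7 has made, the charge on H7, the charge on C7, the charge on N6, the charge on C10 and the charge on C4, all at the transition state. On position: the transition state is central in both channels.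

Now the hydrogen from N6, the one place where the labels differ. For channel 2, N6-H6a stands at 35% of its change in bond order at the transition state of channel 2, and H6a-C10 stands at 34% of its change in bond order. The calculation puts 0.18 e on H6a. Against the carbon-bound hydrogen: at the transition state of channel 2, C7-H7 is further along than N6-H6a, and H7-C4 is further along than H6a-C10 at the transition state of channel 2.

For channel 1, N6-H6b stands at 35% of its change in bond order at the transition state of channel 1, and H6b-C10 stands at 33% of its change in bond order. The calculation puts 0.18 e on H6b. Against H7 again: C7-H7 is further along than N6-H6b at the transition state of channel 1, and at the transition state of channel 1, H6b-C10 is less advanced than H7-C4.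

Energies next, with the convention: barriers are counted from the separate reactants, each as the data set optimised it on its own; unless something else is named they are given in electronic energy, in the gas phase, at B3LYP-D3/TZVP. The energies are the RGD1 data set's own, at B3LYP-D3/TZVP; the set assigned each saddle point to its reaction with a trained classifier and reports no path followed from any of them at a DFT level; bond orders and charges are ours, at B3LYP-D3(BJ)/def2-SVP on the data set's geometries. On the two barriers: the blind forecast that channel 1 would have the lower barrier does not hold: the barrier in electronic energy at B3LYP-D3/TZVP in the gas phase (above the separate reactants, each as the data set optimised it on its own) on channel 1, 45.2 kcal/mol, and that on channel 2, 45.6 kcal/mol, are about the same. For the two product sides the calculation finds that the reaction energy in electronic energy at B3LYP-D3/TZVP in the gas phase (between the molecules of the two sides, each as the data set optimised it on its own) on channel 1, -9.9 kcal/mol, and that on channel 2, -9.9 kcal/mol, are about the same. As a difference, the barrier in electronic energy at B3LYP-D3/TZVP in the gas phase (above the separate reactants, each as the data set optimised it on its own) of channel 2 and that of channel 1 lie 0.4 kcal/mol apart, which counts as about the same. No winner is named among these channels: the data set holds further channels from this reactant that are not told here.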